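The exam question is this: for the step `FC(F)(F)[C:5]([CH:9]=[CH2:1])=[CH2:7].N#Cc1cccc([CH:3]=[O:8])c1>>N#Cc1cccc([C@@H:3]2[CH2:7][C:5](C(F)(F)F)=[CH:9][CH2:1][O:8]2)c1`, what barrier and what reaction energy does the calculation give at each of four levels of theory?

Two bonds have to be made, C7-C3 and C1-O8. What is given up is double-bond character: C3-O8 drops to a single bond, C7-C5 drops to a single bond, C9-C1 drops to a single bond, and C5-C9 rises to a double bond. C7 and C1 are the two ends of the diene `[CH2:1]=[CH:9][C:5](=[CH2:7])C(F)(F)F`, and C3 and O8 are the carbonyl group of the aldehyde `N#Cc1cccc([CH:3]=[O:8])c1`. The new ring of the product runs from C3 through C7, C5, C9, C1 and O8 back to C3. The trifluoromethyl group stays on C5, and the aryl ring with its cyano group stays on C3.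

The step drawn here, read from left to right, is a hetero-Diels-Alder reaction of a diene with a heterodienophile.

The saddle point and the minima on both sides were optimised at B3LYP-D3(BJ)/def2-SVP in gas phase, and every other level is a single point on those geometries. At the saddle point the reacting atoms form a ring of six atoms, and the shape is endo.

Three questions are open. What does each other level do to the barrier of this one saddle point? How high is the barrier at each level? What reaction energy goes with each level?

Unless something else is named, an energy here is an electronic energy at B3LYP-D3(BJ)/def2-SVP in the gas phase and a barrier is counted from the separated molecules. The three other levels are taken here one functional after another.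

To begin with, going from B3LYP-D3(BJ)/def2-SVP to M06-2X/6-31G(d)//B3LYP-D3(BJ)/def2-SVP, in electronic energy in the gas phase, raises the barrier, counted from the separated molecules, by 2.5 kcal/mol. Next in line, going from B3LYP-D3(BJ)/def2-SVP to ωB97X-D/def2-SVP//B3LYP-D3(BJ)/def2-SVP, in electronic energy in the gas phase, raises the barrier, counted from the separated molecules, by 3.5 kcal/mol. For the remaining level, going from B3LYP-D3(BJ)/def2-SVP to ωB97M-V/def2-TZVP//B3LYP-D3(BJ)/def2-SVP, in electronic energy in the gas phase, raises the barrier, counted from the separated molecules, by 6.1 kcal/mol.

Now the barriers themselves, in the same order of levels. The starting value for the step is a barrier of 17.2 kcal/mol in electronic energy above the separated molecules at B3LYP-D3(BJ)/def2-SVP in the gas phase. The calculation then has a barrier of 19.7 kcal/mol in electronic energy above the separated molecules at M06-2X/6-31G(d)//B3LYP-D3(BJ)/def2-SVP in the gas phase. Next comes a barrier of 20.7 kcal/mol in electronic energy above the separated molecules at ωB97X-D/def2-SVP//B3LYP-D3(BJ)/def2-SVP in the gas phase. The remaining level yields a barrier of 23.3 kcal/mol in electronic energy above the separated molecules at ωB97M-V/def2-TZVP//B3LYP-D3(BJ)/def2-SVP in the gas phase.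

The reaction energies come in the same order. For the step as drawn, the starting value is a reaction energy of -27.2 kcal/mol in electronic energy between the separate, relaxed molecules of the two sides at B3LYP-D3(BJ)/def2-SVP in the gas phase. Next stands a reaction energy of -33.1 kcal/mol in electronic energy between the separate, relaxed molecules of the two sides at M06-2X/6-31G(d)//B3LYP-D3(BJ)/def2-SVP in the gas phase. After it comes a reaction energy of -33.4 kcal/mol in electronic energy between the separate, relaxed molecules of the two sides at ωB97X-D/def2-SVP//B3LYP-D3(BJ)/def2-SVP in the gas phase. The remaining level yields a reaction energy of -27.8 kcal/mol in electronic energy between the separate, relaxed molecules of the two sides at ωB97M-V/def2-TZVP//B3LYP-D3(BJ)/def2-SVP in the gas phase.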